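Which bonds change in `N#C[C:6]1=[C:3](C#N)[C@@H:4]2[CH2:9][CH2:5][C@H:1]1[CH:2]=[C:11]2C1CC1>>N#C[c:6]1[c:3](C#N)[cH:4][c:11](C2CC2)[cH:2][cH:1]1.[CH2:9]=[CH2:5]`, and what barrier does the step have in two kinds of calculation?

Two bonds have to break, C4-C9 and C1-C5, and no new connection between atoms has to be made: every other change lies in a bond that is already there. The step drawn here, read from left to right, is a retro-Diels-Alder loss of an alkene from a bicyclooctadiene to an arene.

The reactant is a bicyclic diene with two bridgehead carbons, C1 and C4, each bearing one hydrogen. Three bridges of two carbons each join these bridgeheads. One bridge, through C3 and C6, holds the double bond C3-C6, and each of these two atoms bears a cyano group. Another bridge, through C11 and C2, holds the double bond C2-C11; C11 bears a cyclopropyl group and C2 bears one hydrogen. The remaining bridge is saturated: two methylene carbons, C9 and C5, are joined to each other, with C9 bonded to C4 and C5 bonded to C1.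

As C4-C9 and C1-C5 break, the saturated bridge leaves as ethene, and C5-C9 rises to a double bond. The six carbons C1, C2, C11, C4, C3 and C6 remain as the new benzene ring: C4-C3, C4-C11, C6-C1 and C1-C2 gain double-bond character, and C3-C6 and C2-C11, the two double bonds of the reactant, lose part of theirs. The ring bears the two cyano groups on C3 and C6, the cyclopropyl group on C11, and one hydrogen on each of C1, C2 and C4.

Gas phase, electronic energies, barriers from the reactant at its lowest located minimum; the geometries come from B3LYP-D3(BJ)/def2-SVP. The barrier of this step: 33.0 kcal/mol at B3LYP/def2-SVP; 31.7 kcal/mol at B3LYP-D3(BJ)/def2-SVP; the move, -1.3 kcal/mol. Eight of ten of the 78 steps of its class computed alike show a move between -1.5 kcal/mol and -0.8 kcal/mol, with a median of -1.0 kcal/mol: this step lies inside that span. The barrier at B3LYP/def2-SVP with the class's median added came within 0.5 kcal/mol of the barrier at B3LYP-D3(BJ)/def2-SVP in eight of ten or more of these steps: allow for as much on a next step of the class. This step's own sum, 32.0 kcal/mol, misses its barrier at B3LYP-D3(BJ)/def2-SVP by 0.3 kcal/mol: within the allowance.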